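`C[C@]1([CH:4]=[O:1])[NH:7][CH2:2]1`

A: The ring to look at is one of six reacting atoms at the saddle point, C4, O1, H7, N7, C2 and H2, in `C[C@]1([CH:4]=[O:1])[NH:7][CH2:2]1>>C[C@]1([CH2:4][OH:1])[N:7]=[CH:2]1`.

B: Read the two ends for me. What is the starting material?

A: The reactant `C[C@@]1([CH:4]=[O:1])[CH2:2][NH:7]1` is a three-membered ring of N7, C2 and a carbon that bears a methyl group and the aldehyde group, C4 double-bonded to O1. Hydrogen H7 sits on N7, and H2 is on C2.

B: And the product?

A: The product `C[C@@]1([CH2:4][OH:1])[CH:2]=[N:7]1` keeps the three-membered ring, now with C2 double-bonded to N7. C4 carries the former H2, and O1 carries the former H7 as a hydroxyl group.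

B: Then list the bonds that change.

A: C4-H2 and O1-H7 form, while C2-H2 and N7-H7 break. C2-N7 rises to a double bond, and C4-O1 drops to a single bond. Both hydrogens change their partners in the same step.

B: Where do the structures of this step come from?

A: The saddle point and the minima on both sides were optimised at B3LYP-D3(BJ)/def2-SVP. Every other level here is a single point on those geometries.

B: That leaves open questions. How high is the barrier at the geometry's own level? What do the single points give for this saddle point? How far does each stand from the geometry's own number?

A: For the energies, the level is B3LYP-D3(BJ)/def2-SVP in the gas phase and the energies are given in electronic energy, unless something else is named; a barrier is counted from the minimum at the reactant end of the path. The step asks for an 81.3 kcal/mol barrier in electronic energy above the minimum at the reactant end of the path at B3LYP-D3(BJ)/def2-SVP in the gas phase.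

B: And M06-2X/def2-TZVP?

A: That single point gives an 87.4 kcal/mol barrier in electronic energy above the minimum at the reactant end of the path at M06-2X/def2-TZVP//B3LYP-D3(BJ)/def2-SVP in the gas phase.

B: And ωB97M-V/def2-TZVP?

A: That single point comes to an 85.9 kcal/mol barrier in electronic energy above the minimum at the reactant end of the path at ωB97M-V/def2-TZVP//B3LYP-D3(BJ)/def2-SVP in the gas phase.

B: Now the two ends of the path. What separates the reactant and the product?

A: The geometry's own level gives a 23.8 kcal/mol reaction energy in electronic energy between the minima at the two ends of the path at B3LYP-D3(BJ)/def2-SVP in the gas phase. The next single point gives a 21.1 kcal/mol reaction energy in electronic energy between the minima at the two ends of the path at M06-2X/def2-TZVP//B3LYP-D3(BJ)/def2-SVP in the gas phase. The remaining one gives a 21.8 kcal/mol reaction energy in electronic energy between the minima at the two ends of the path at ωB97M-V/def2-TZVP//B3LYP-D3(BJ)/def2-SVP in the gas phase.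

B: Back to the saddle point. How far does the barrier of the first single point stand from the geometry's own?

A: Set against B3LYP-D3(BJ)/def2-SVP, M06-2X/def2-TZVP//B3LYP-D3(BJ)/def2-SVP raises the barrier, counted from the minimum at the reactant end of the path, by 6.1 kcal/mol, both in electronic energy in the gas phase.

B: And the barrier of the second?

A: Set against B3LYP-D3(BJ)/def2-SVP, ωB97M-V/def2-TZVP//B3LYP-D3(BJ)/def2-SVP raises the barrier, counted from the minimum at the reactant end of the path, by 4.6 kcal/mol, both in electronic energy in the gas phase.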